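`CC(=O)[N-:3]/[N+:9](C)=[N:6]/C.C[C:2]#[CH:8]>>CC(=O)[N:3]1[N:9](C)[N:6](C)[CH:8]=[C:2]1C`

`C/[N:6]=[N+:9](\C)[N-:3]C(=O)C(F)(F)F.C[C:2]#[CH:8]>>C[N:6]1[N:9](C)[N:3](C(=O)C(F)(F)F)[C:2](C)=[CH:8]1`

Read from left to right, both reactions drawn here are of one class: each is a 1,3-dipolar cycloaddition of an azimine to an alkyne.

In the acetyl member and the trifluoroacetyl member alike, the alkyne is propyne, with C8 as its terminal carbon, bearing hydrogen, and C2 as its internal carbon, bearing a methyl group. The azimine in each is an open chain of three nitrogen atoms: N3 carries the formal negative charge, the central N9 carries the formal positive charge and a methyl group, and N6 carries a methyl group and is drawn with a double bond to N9. In both reactions two bonds form: N6-C8 joins one end of the chain to the terminal alkyne carbon, and N3-C2 joins the other end to the internal alkyne carbon. No bond breaks as drawn. N6-N9 drops to a single bond, and the C8-C2 triple bond becomes a double bond. The one group that differs is the acyl group on N3: acetyl in the acetyl member, trifluoroacetyl in the trifluoroacetyl member. It sits directly on N3, an atom that gains a bond. Each product is a neutral five-membered ring of N3, N9, N6, C8 and C2, with its double bond between C8 and C2, methyl groups on N9, N6 and C2, and the acyl group on N3.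

One set of geometries, from B3LYP-D3(BJ)/def2-SVP, serves both levels; two barriers that lie 1.0 kcal/mol or less apart count as too close to call; the barriers are told in electronic energy, in the gas phase; both members' barriers are counted from the separated molecules. At M06-2X/def2-TZVP the calculation gives 13.0 kcal/mol for the acetyl member and 14.2 kcal/mol for the trifluoroacetyl member: the two lie 1.2 kcal/mol apart, and the acetyl member has the lower barrier. The barriers at ωB97M-V/def2-TZVP are 11.9 kcal/mol for the acetyl member and 12.7 kcal/mol for the trifluoroacetyl member: the two lie 0.8 kcal/mol apart, too close to call. From M06-2X/def2-TZVP to ωB97M-V/def2-TZVP the acetyl member's barrier moves by -1.1 kcal/mol and the trifluoroacetyl member's by -1.5 kcal/mol: the gap (the trifluoroacetyl member's barrier less the acetyl member's) goes from +1.2 kcal/mol to +0.8 kcal/mol and so moves by 0.4 kcal/mol. Over 570 counted pairs, made of 377 reactions of this class, the same change of level moves a barrier by 1.0 kcal/mol in the median and a pair's gap by 0.4 kcal/mol, sizes without sign; eight of ten gaps move by 0.8 kcal/mol or less; where the gap is called at M06-2X/def2-TZVP, in 402 pairs, the order holds at ωB97M-V/def2-TZVP in 358, turns in none and is too close to call in 44; this pair is one of those counted. Should a further pair of this class come up, the gap at M06-2X/def2-TZVP carries over to ωB97M-V/def2-TZVP as it is, within 0.8 kcal/mol in eight cases of ten; a barrier by itself moves by 1.0 kcal/mol in the median, at least twice as far as a gap (0.4 kcal/mol); these numbers are on the change of level alone, not on how true either level is. This pair's own move of the gap, 0.4 kcal/mol, lies within the 0.8 kcal/mol of eight in ten; and the order that is called at M06-2X/def2-TZVP cannot be called at ωB97M-V/def2-TZVP.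

How often such an estimate holds was counted on some computed cases of the class; for further cases it may hold less often.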